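`CC(=O)OCC[C:6]#[CH:9].C[S:2][OH:5]`

C6-H5 and C9-S2 have to be made, and O5-H5 has to be broken, in `CC(=O)OCC[C:6]#[CH:9].C[S:2][OH:5]>>CC(=O)OCC/[CH:6]=[CH:9]/[S@:2](C)=[O:5]`. As drawn, from left to right, this step is a syn addition of a sulfenic acid to an alkyne over five centres, giving the vinyl sulfoxide. The alkyne, `[CH:9]#[C:6]CCOC(C)=O`, is terminal: C9 is the end carbon and carries a hydrogen, while C6 carries a two-carbon chain that ends at the oxygen of an acetate ester. The sulfenic acid, `C[S:2][OH:5]`, is a small molecule in which S2 carries a methyl group and O5, and O5 carries H5. Between them, the two molecules must pass H5 from O5 to C6, the alkyne carbon with the chain. S2 goes to the other alkyne carbon, C9, the one with the terminal hydrogen. New in the product, `CC(=O)OCC/[CH:6]=[CH:9]/[S@:2](C)=[O:5]`, is a carbon-carbon double bond in place of the alkyne's triple bond, and S2-O5 has risen from a single to a double bond. C6 now bears the former H5 and the chain, C9 bears S2 and its own hydrogen, and S2 bears the methyl group, C9 and the sulfoxide oxygen O5. Electronic energies in the gas phase, barriers from the separated molecules; both levels on geometries from B3LYP-D3(BJ)/def2-SVP. +2.9 kcal/mol: by so much this step's barrier moves from B3LYP-D3(BJ)/def2-SVP, 7.8 kcal/mol, to B3LYP-D3(BJ)/def2-TZVP, 10.7 kcal/mol. Among the 338 steps of its class computed alike the median move is +1.7 kcal/mol; between +1.2 kcal/mol and +2.8 kcal/mol lie eight of ten: this step lies over the upper end of that span. On a next step computed alike the B3LYP-D3(BJ)/def2-SVP barrier and the class's median together estimate the barrier that B3LYP-D3(BJ)/def2-TZVP would give, allowance 1.1 kcal/mol: for eight of ten or more of the counted steps the allowance was enough. Left as they are, this step's two barriers are 2.9 kcal/mol apart; once the median is added the distance is 1.2 kcal/mol (the sum: 9.5 kcal/mol): outside the allowance. The 338 steps counted include this step.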